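`O=c1o[cH:1][c:8](-c2ccccc2)[cH:7][cH:6]1.[CH:5]#[CH:2]>>O=C1O[C@H:1]2[C:8](c3ccccc3)=[CH:7][C@@H:6]1[CH:5]=[CH:2]2`

`O=c1o[cH:1][c:8](-c2ccccc2)[cH:7][cH:6]1.CO[C:2]#[CH:5]>>CO[C:2]1=[CH:5][C@@H:6]2C(=O)O[C@H:1]1[C:8](c1ccccc1)=[CH:7]2`

Taken from left to right as drawn, each of the two reactions is a Diels-Alder reaction of a 2-pyrone with an alkyne.

The hydrogen member and the methoxy member share one partner on the left-hand side: a pyrone whose ring runs through the carbonyl carbon, the ring oxygen, C1, C8, C7 and C6, with a phenyl group on C8. The other partner on that side is an alkyne with the triple bond C5-C2. Each right-hand side is a single molecule built from these two partners. In both members, two bonds form, C6-C5 and C1-C2. They link C1 and C6 through a bridge of C2 and C5, while the carbonyl carbon and the ring oxygen span the same two atoms as a second bridge. No bond is drawn as broken. C6-C7 and C8-C1 drop to single bonds, and C7-C8 rises to a double bond. C5-C2, a triple bond on the left-hand side, is a double bond on the right-hand side. The one changed group stands on C2: a hydrogen atom in the hydrogen member, and in the methoxy member a methoxy group joined through its oxygen. C2 is itself an atom whose bonds change, so the group sits directly on such an atom on each side. On the left-hand side it stands at one end of the triple bond; on the right-hand side, on the carbon bonded to C1 and doubly bonded to C5.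

Either member's reaction energy is a difference between the separate, relaxed molecules of the two sides: right-hand side less left-hand side; a difference of 1.0 kcal/mol or less is too close to call; above that, the lower reaction energy is the more negative or less positive one; the four numbers rest on the structures optimised at B3LYP-D3(BJ)/def2-SVP; gas phase and electronic energy are common to the four reaction energies.

At B3LYP/def2-SVP the hydrogen member shows a reaction energy of -34.0 kcal/mol, the methoxy member one of -41.3 kcal/mol: a difference of 7.3 kcal/mol, and the methoxy member lies lower.

Taken at B3LYP-D3(BJ)/def2-SVP, the reaction energy is -40.3 kcal/mol in the hydrogen member's case and -49.0 kcal/mol in the methoxy member's, so that the methoxy member lies 8.7 kcal/mol lower.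

The methoxy member's reaction energy less the hydrogen member's equals the energy of an exchange on paper, in which the methoxy member's reaction runs forwards and the hydrogen member's backwards.

As the level changes, the hydrogen member's reaction energy shifts by -6.3 kcal/mol, the methoxy member's by -7.7 kcal/mol: the difference goes from -7.3 kcal/mol to -8.7 kcal/mol, a change of 1.4 kcal/mol.

From 320 reactions of this class 550 pairs were formed and counted: this change of level shifts a reaction energy by 8.9 kcal/mol and the difference within a pair by 1.2 kcal/mol, median sizes; in eight pairs out of ten the difference changes by at most 2.3 kcal/mol; of 433 pairs with a lower member at B3LYP/def2-SVP, that member is still the lower at B3LYP-D3(BJ)/def2-SVP in 377, the other one in 4, and the call is too close in 52; the pairs counted for the class include this pair.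

On a further pair from this class, no correction is applied: the difference at B3LYP/def2-SVP is taken over at B3LYP-D3(BJ)/def2-SVP, and eight times out of ten that misses by 2.3 kcal/mol or less; in 377 of the 433 ranked pairs the lower member stays the same; single reaction energies are shifted at least twice as much, 8.9 kcal/mol against 1.2 kcal/mol in the median; the counts compare one setting with the other and give no verdict on either level.

This pair's own difference changes by 1.4 kcal/mol between the two settings, within the rule's 2.3 kcal/mol; at B3LYP/def2-SVP as at B3LYP-D3(BJ)/def2-SVP, the lower reaction energy belongs to the methoxy member.

How often such an estimate holds was counted on some computed cases of the class; for further cases it may hold less often.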